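In `C[Si](C)(C)C[N:2]1[CH2:7][CH2:5][C:3]1=O`, the ring nitrogen N2 carries a trimethylsilylmethyl group and is bonded to the carbonyl carbon C3 and to the methylene carbon C7; a second methylene carbon, C5, links C7 to C3 and closes a four-membered ring. The reaction as drawn is `C[Si](C)(C)C[N:2]1[CH2:7][CH2:5][C:3]1=O>>C[Si](C)(C)C[N:2]=[C:3]=O.[CH2:7]=[CH2:5]`. As drawn, from left to right, this step is a [2+2] cycloreversion of a beta-lactam to an alkene and an isocyanate. C5 and C7 each bear two hydrogens and no other substituent, and the silicon stands outside the ring, separated from N2 by one methylene carbon. Two ring bonds break, C5-C3 and C7-N2, and these two bonds share no atom. The C5-C7 bond rises to a double bond, which makes the two methylene carbons the alkene `C=C`. The N2-C3 bond also rises to a double bond. In the isocyanate `C[Si](C)(C)C[N:2]=[C:3]=O`, C3 now bears two double bonds, one to N2 and one to oxygen, and N2 is bonded to C3 and the silylmethyl carbon alone. Geometries from B3LYP-D3(BJ)/def2-SVP; on them electronic energies in the gas phase, barriers from the reactant at its lowest located minimum. This step's barrier is 61.1 kcal/mol at B3LYP/def2-SVP and 60.9 kcal/mol at B3LYP-D3(BJ)/def2-SVP: it moves by -0.2 kcal/mol. Its class, 43 steps computed alike, has a median of 0.0 kcal/mol for that change, with eight of ten from -0.4 kcal/mol to +0.3 kcal/mol: this step lies inside that span. A small median move, 0.0 kcal/mol: the allowance is what to mind; the barrier at B3LYP-D3(BJ)/def2-SVP of a next step computed alike is estimated by its barrier at B3LYP/def2-SVP with the class's median added, give or take 0.4 kcal/mol: of the steps counted, eight of ten or more bear that out. This step itself: 61.1 kcal/mol at B3LYP/def2-SVP against 60.9 kcal/mol at B3LYP-D3(BJ)/def2-SVP, 0.2 kcal/mol apart; with the median added 61.1 kcal/mol, 0.2 kcal/mol apart: within the allowance. This step belongs to the 43 steps counted.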